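Let us put the step on the board and read it slowly: `C[C:4](=O)[N:7](C)/[C:8](C)=[N:9]/c1ccc(C#N)cc1>>C[C:4](=O)[N:9](c1ccc(C#N)cc1)/[C:8](C)=[N:7]/C`. The forecaster pictured the acetyl carbon C4 crossing a cyclic arrangement of C4, N7, C8 and N9 with no ions or fragments set free.

Before we follow that thought, we read what is drawn. On the left C4 is bonded to N7, which also carries a methyl group. C8 carries a methyl group of its own, with a single bond to N7 and a double bond to N9, and N9 carries the para-cyanophenyl ring. On the right C4 is bonded to N9. So C4-N9 forms and C4-N7 breaks, while N7-C8 rises to a double bond and C8-N9 drops to a single bond. The carbon-oxygen double bond of the acetyl group is drawn alike on both sides, and so are the cyano group and the ring. Nothing enters and nothing leaves, so the two sides are isomers. The step drawn here, read from left to right, is a 1,3-shift of an acyl group between the two nitrogens of an amidine.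

Now we go back to the forecaster, who saw only these structures. The forecaster reasoned that N9 would act as a good internal nucleophile and that C4 would be the electrophile. It argued that the lone pair on N9 could be pushed toward the carbonyl carbon as the double bond moved. The forecaster thought the cyclic arrangement would cost energy, and that the amide would give up part of its delocalisation on the way. It reasoned that the intramolecular geometry would keep the climb below that of a bimolecular process.

The forecaster thought the para-cyanophenyl group would pull electron density from N9 and would make it a weaker nucleophile than N7. The forecaster expected the product to lie a little uphill. Those two effects should lean the transition state toward the product, which the forecaster mistakenly paired with C4-N9 a bit longer than C4-N7; such a lean would make the forming bond the shorter of the two. The near-symmetry of the cyclic arrangement should still keep the transition state central. The forecaster concluded with one figure for the barrier and one length for each of the two bonds.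

Let us take the calculation one item at a time, geometry on the left of the board and energies on the right. The optimised saddle point has a single imaginary frequency of 255i cm-1. What moves in that mode? Of the stretching of the two forming and breaking bonds in the imaginary mode, C4-N7 makes up 61%.

We begin with the bond that breaks. The optimised structures have C4-N7 at 1.42 Å at the reactant end of the path and C4-N7 at 1.76 Å at the transition state. The forecast of 1.60 Å for C4-N7 was 0.16 Å too short.

Now we turn to the bond that forms. The saddle point has C4-N9 at 1.71 Å. The forecast of 1.66 Å for C4-N9 was 0.05 Å too short, which counts as a hit. At the far end of the path we find C4-N9 at 1.40 Å at the product end of the path.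

Lengths alone leave us asking how far each bond has come. The bond orders are of Wiberg's kind, in the IAO basis and the charges are IAO charges, at B3LYP-D3(BJ)/def2-SVP. At the saddle point we read a bond order of 0.59 for C4-N9 at the transition state beside a bond order of 0.54 for C4-N7. C4-N9 stands at 52% of its change in bond order, and C4-N7 stands at 51% of its change in bond order. On average the two forming and breaking bonds stand at 51% of their change in bond order. The blind forecast that the transition state would be central holds: this is a central transition state. Comparing the two bonds at C4 once more, C4-N9 and C4-N7 are about equally far along at the transition state.

Around C8 the picture on the board has two more bonds to fill in, and there we write a bond order of 1.50 for N7-C8 at the transition state and a bond order of 1.31 for C8-N9.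

Next we mark the charges, each atom at both points. For the acetyl carbon the calculation has a charge of 0.43 e on C4 at the reactant end of the path and a charge of 0.45 e on C4 at the transition state. The nitrogen that lets go of it carries a charge of -0.17 e on N7 at the reactant end of the path and a charge of -0.21 e on N7 at the transition state. The nitrogen that receives it carries a charge of -0.31 e on N9 at the reactant end of the path and a charge of -0.22 e on N9 at the transition state.

That fills the left of the board, and we move to the energies. Barriers are counted from the minimum at the reactant end of the path; unless something else is named they are given in free energy (low modes after Grimme, 1 M), in the gas phase, at ωB97M-V/def2-TZVP//B3LYP-D3(BJ)/def2-SVP. Where does the path end, relative to where it began? We write down a reaction energy in free energy (low modes after Grimme, 1 M) between the minima at the two ends of the path at ωB97M-V/def2-TZVP//B3LYP-D3(BJ)/def2-SVP in the gas phase that comes to 4.1 kcal/mol.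

Two continuum media are worth a line each. Going from the gas phase to a conductor-like polarizable continuum model of toluene at B3LYP-D3(BJ)/def2-SVP, in electronic energy, lowers the barrier, counted from the reactant at its lowest located minimum, by 1.7 kcal/mol. Going from the gas phase to a conductor-like polarizable continuum model of acetonitrile at B3LYP-D3(BJ)/def2-SVP, in electronic energy, lowers the barrier, counted from the reactant at its lowest located minimum, by 3.3 kcal/mol.

Now we set the functionals side by side. Keeping the structures of the saddle point and of the minima on both sides as B3LYP-D3(BJ)/def2-SVP gave them, the barrier in free energy (low modes after Grimme, 1 M) above the minimum at the reactant end of the path in the gas phase is 27.5 kcal/mol at B3LYP-D3(BJ)/def2-SVP, 30.8 kcal/mol at M06-2X/6-31G(d), 25.9 kcal/mol at PBE0-D3(BJ)/def2-TZVP, 28.0 kcal/mol at ωB97X-D/def2-TZVP and 28.9 kcal/mol at ωB97M-V/def2-TZVP. The blind forecast of 26.0 kcal/mol for the barrier in free energy (low modes after Grimme, 1 M) above the minimum at the reactant end of the path at ωB97M-V/def2-TZVP//B3LYP-D3(BJ)/def2-SVP in the gas phase was 2.9 kcal/mol too low.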